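How far must the breaking bond stretch before this ring gives way? I start from the drawing: `CC[C@H:1]1[S:3][CH:2]=[C:7]1C>>CC/[CH:1]=[C:7](\C)[CH:2]=[S:3]`. As drawn, from left to right, this step is a four-electron ring opening of a 2H-thiete.

The reactant `CC[C@H:1]1[S:3][CH:2]=[C:7]1C` has a four-membered ring with one sulfur atom in it. C1 carries an ethyl group and a hydrogen. C7 carries a methyl group. C2 carries a hydrogen. The product `CC/[CH:1]=[C:7](\C)[CH:2]=[S:3]` has no ring. I list the changes. One bond breaks: S3-C1. S3-C2 rises to a double bond. C7-C1 rises to a double bond. C2-C7 drops to a single bond. C1 is a stereocentre in the reactant. In the product it is a carbon of a double bond, drawn with a set geometry.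

That leaves me four questions. How long is S3-C1 at the top of the path? Which end of that bond takes up electrons? How high is the top? Where does the step end?

I take the length now. The calculation starts with S3-C1 measuring 1.89 Å at the reactant end of the path and then reaches S3-C1 measuring 2.49 Å at the transition state. Is that structure a real saddle point? I check its modes and find a single imaginary frequency of 409i cm-1.

Next, how far has each bond travelled? By bond order is meant the Wiberg bond order in the IAO basis, by charge the IAO charge, at B3LYP-D3(BJ)/def2-SVP. I take the three bonds of the new pattern and note S3-C1 with a bond order of 0.56 at the transition state, S3-C2 with a bond order of 1.38 and C7-C1 with a bond order of 1.28. For the ring's double bond I note C2-C7 with a bond order of 1.54. S3-C1 has made 50% of its change in bond order. Where on the path am I? The saddle point is central. Do the bonds change in separate stages? Along the path the bonds change in one stage.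

Now the electrons in the breaking bond. I set 0.07 e on S3 at the reactant end of the path beside -0.10 e on S3 at the transition state. I set -0.13 e on C1 at the reactant end of the path beside -0.01 e on C1 at the transition state.

Now the height. Energies are given in electronic energy with zero-point energy at ωB97M-V/def2-TZVP//B3LYP-D3(BJ)/def2-SVP in the gas phase and a barrier is counted from the minimum at the reactant end of the path, unless something else is named. The climb comes out as a 27.6 kcal/mol barrier above the minimum at the reactant end of the path, in electronic energy with zero-point energy at ωB97M-V/def2-TZVP//B3LYP-D3(BJ)/def2-SVP in the gas phase.

One question remains: where does the step end? It ends at a 1.1 kcal/mol reaction energy between the minima at the two ends of the path, in electronic energy with zero-point energy at ωB97M-V/def2-TZVP//B3LYP-D3(BJ)/def2-SVP in the gas phase.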